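In `c1ccc([C:7]#[N+:6][S-:9])cc1.C[C:8]#[C:2]c1ccccn1>>C[c:8]1[c:7](-c2ccccc2)[n:6][s:9][c:2]1-c1ccccn1`, a phenyl ring sits on C7, a methyl group on C8 and a pyridine ring, attached through the carbon next to its nitrogen, on C2. S9 carries no substituent and stands at the end of the chain C7, N6, S9, with a formal plus on N6 and a formal minus on S9. Partner A is `[S-:9][N+:6]#[C:7]c1ccccc1`, which bears N6, C7 and S9, and partner B is `C[C:8]#[C:2]c1ccccn1`, which bears C2 and C8. As drawn, from left to right, this step is a 1,3-dipolar cycloaddition of a nitrile sulfide to an alkyne.

Two bonds form, C7-C8 and S9-C2. C7-N6 and C8-C2, each drawn triple in its partner, end up as ring bonds of the product. The product is drawn as a five-membered ring that carries all three groups, with the phenyl and methyl groups on neighbouring carbons and the pyridine ring on the carbon bound to sulfur.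

What should the saddle point look like from the structures alone? The forecaster reasoned that sulfur is large and makes long bonds, so S9-C2 should be the longer of the two separations there. Measured against the final bond lengths, C7-C8 was expected to be a little further along. The forecaster argued that the carbon-carbon overlap should be the tighter one, and that the diffuse sulfur end should trail slightly. For the barrier, the forecaster reasoned that a reactive dipole and an activated alkyne should help, while bending two linear partners into shape should cost energy.

Now the calculation. The path runs in one stage, through a saddle point with a single imaginary frequency of 298i cm-1. There the optimised structure has lengths of 2.49 Å for C7-C8 and 2.56 Å for S9-C2 at the transition state. On the carbon-carbon side, the forecast of 2.25 Å for C7-C8 turned out 0.24 Å too short. The forecast of 2.45 Å for S9-C2 turned out 0.11 Å too short, which counts as a hit. The finished ring has C7-C8 measuring 1.45 Å at the product end of the path and S9-C2 measuring 1.74 Å.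

How far has each bond come? By bond order is meant the Wiberg bond order in the IAO basis, by charge the IAO charge, at B3LYP-D3(BJ)/def2-SVP. The saddle point carries a C7-C8 bond order of 0.17 at the transition state and an S9-C2 bond order of 0.23. C7-C8 has covered 14% of the way to its product bond order, and S9-C2 has covered 20% of the way to its product bond order. The blind forecast that C7-C8 would be further along than S9-C2 at the transition state has the numbers leaning against it: they put S9-C2 ahead, though not by enough on every measure for a firm call. The two bonds drawn triple in the partners stand at a C7-N6 bond order of 2.20 at the transition state and a C8-C2 bond order of 2.48. The two forming bonds have made 17% of their change in bond order on average, and this is an early transition state.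

Which partner gives electrons? Partner A has given up 0.07 e of charge at the transition state, and partner B has taken up 0.07 e of charge at the transition state. The sulfur end shows a charge of -0.11 e on S9 at the reactant end of the path and a charge of 0.09 e on S9 at the transition state. In the frontier orbitals, the gap from the HOMO of partner A to the LUMO of partner B at B3LYP-D3(BJ)/def2-SVP, 4.5 eV, and the gap from the HOMO of partner B to the LUMO of partner A at B3LYP-D3(BJ)/def2-SVP, 4.6 eV, are about the same.

How high is the climb? Here the level is ωB97M-V/def2-TZVP//B3LYP-D3(BJ)/def2-SVP in the gas phase, energies are told in free energy (low modes after Grimme, 1 atm) and a barrier is measured from the complex of the two partners, save where something else is named. The calculation arrives at a 22.6 kcal/mol barrier in free energy (low modes after Grimme, 1 atm) above the complex of the two partners at ωB97M-V/def2-TZVP//B3LYP-D3(BJ)/def2-SVP in the gas phase. The blind forecast of 19.0 kcal/mol for the barrier in free energy (low modes after Grimme, 1 atm) above the complex of the two partners at ωB97M-V/def2-TZVP//B3LYP-D3(BJ)/def2-SVP in the gas phase turned out 3.6 kcal/mol too low. Where does the step end? The path closes with a reaction energy of -68.7 kcal/mol in free energy (low modes after Grimme, 1 atm) between the minima at the two ends of the path at ωB97M-V/def2-TZVP//B3LYP-D3(BJ)/def2-SVP in the gas phase.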